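Start with what sits around the reacting atoms in `[H]/N=C(/C)[C:7](=[O:5])[N:4](O)[CH2:1][CH3:2]`. N4 carries three things: a hydroxyl group, the ethyl group made of C1 and C2, and the carbonyl carbon C7. C7 is double-bonded to O5 and also holds an imine carbon that bears a methyl group. H2 is one of the hydrogens on the terminal carbon C2. The products are ethylene, `[CH2:2]=[CH2:1]`, and the hydroxy-imine compound `[H]/N=C(C)\[C:7]([OH:5])=[N:4]/O`.

Reading across the arrow, the bookkeeping is simple. O5-H2 forms. C2-H2 breaks. C1-N4 breaks. C1-C2 rises to a double bond, N4-C7 rises to a double bond, and C7-O5 drops to a single bond. The atoms C2, H2, O5, C7, N4 and C1 make up a ring of six in the transition state.

From the structures alone, the forecaster reasoned that nitrogen would be a poor leaving group by itself and that a charged ethyl carbon would cost too much energy. It therefore expected a single passage with no intermediate. The forecaster argued that the barrier should be high because two strong sigma bonds are given up for a weak new double bond and a tautomerized amide. It thought the imine substituent and the hydroxyl group would ease the climb somewhat. On the sequence, the forecaster reasoned that the hydrogen is the lightest atom and close to the oxygen, so C2-H2 should change before C1-N4. The transition state was expected to lie midway along the bond changes.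

Now the path itself, with two conventions stated at the outset: energies are given in electronic energy at B3LYP-D3(BJ)/def2-SVP in the gas phase, unless something else is named, and a barrier is counted from the minimum at the reactant end of the path, and bond orders are Wiberg bond orders in the IAO basis.

The place to look at the start is the gap between H2 and O5, and the two sigma bonds of the ethyl group. The calculation gives this geometry: 1% into the stretch of the path in which the bonds change, the electronic energy at B3LYP-D3(BJ)/def2-SVP in the gas phase stands at 19.8 kcal/mol above the minimum at the reactant end of the path; O5-H2 is 1.87 Å long (bond order 0.04), C2-H2 is 1.09 Å long (0.91), C1-N4 is 1.58 Å long (0.91).

Next, keep an eye on the same three bonds at the middle of the stretch. According to the calculation, 50% into that stretch the energy stands at 50.6 kcal/mol; O5-H2 is 1.44 Å long (bond order 0.21), C2-H2 is 1.17 Å long (0.66), C1-N4 is 2.03 Å long (0.56).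

Where is the top? The calculation says that the transition state comes at 58% of the stretch of the path in which the bonds change. At that point, O5-H2, C2-H2 and C1-N4 are about equally far along at the transition state. On the position of the transition state: the blind forecast that the transition state would be central holds: judged by how far the bond changes have come, the transition state is central.

How are the three bond changes spaced along the path? The calculation finds that C1-N4 reaches half of its change at 54% of the stretch of the path in which the bonds change, and that C2-H2 reaches half of its change at 56% of that stretch. For the new bond to oxygen, O5-H2 reaches half of its change at 57% of that stretch. On the sequence: the blind forecast that C2-H2 would change before C1-N4 along the path stays open: the calculation does not settle it.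

On the shape of the path: the forecast that the path would run in one stage holds: the path runs in one stage.

That leaves the height of the climb. The calculation gives a 54.2 kcal/mol barrier in electronic energy above the minimum at the reactant end of the path at B3LYP-D3(BJ)/def2-SVP in the gas phase. A second energy on the same geometry gives a 57.2 kcal/mol barrier in electronic energy above the minimum at the reactant end of the path at ωB97M-V/def2-TZVP//B3LYP-D3(BJ)/def2-SVP in the gas phase. On the barrier: the blind forecast of 47.0 kcal/mol for the barrier in electronic energy above the minimum at the reactant end of the path at B3LYP-D3(BJ)/def2-SVP in the gas phase came out 7.2 kcal/mol too low.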